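Look at the two ketones as drawn. In `[O:5]=[C:1](C1CC1)C1OCCO1` the carbonyl carbon C1 bears a cyclopropyl group and a 1,3-dioxolan-2-yl group, a ring carbon with two oxygens on it. In `[O:5]=[C:1](C1CCC1)C1CC1` C1 bears the same cyclopropyl group, with a cyclobutyl group in the second place. Both ketones meet the same reagent, `[BH3-][NH3+]`, which has hydrogens on boron and on nitrogen. The full change, drawn for the 1,3-dioxolan-2-yl member, is `[BH3-:7][NH3+:8].C1COC([C:1](C2CC2)=[O:5])O1>>[BH2:7][NH2:8].C1COC([C@@H:1](C2CC2)[OH:5])O1`. B7-H7 breaks and H7-C1 forms, while H8-N8 breaks and H8-O5 forms. The one group that differs sits directly on C1, an atom that takes on a new bond.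

The forecaster reasoned that the two oxygens on the carbon next to C1 would pull electron density away from it. C1 should then take the incoming hydride more willingly in the 1,3-dioxolan-2-yl member. The cyclobutyl group was expected to offer no such help, and its barrier should be the higher of the two. The forecaster reasoned that the pull would work only through one bond, and it guessed a definite size for the gap.

Barriers are counted from the separated molecules; unless something else is named they are given in electronic energy, in the gas phase, at ωB97M-V/def2-TZVP//B3LYP-D3(BJ)/def2-SVP. On the order of the two members, the blind forecast that the 1,3-dioxolan-2-yl member would have the lower barrier holds: the barrier in electronic energy above the separated molecules at ωB97M-V/def2-TZVP//B3LYP-D3(BJ)/def2-SVP in the gas phase for the cyclobutyl member, 6.8 kcal/mol, is higher than that for the 1,3-dioxolan-2-yl member, 3.2 kcal/mol. As for the size of the gap, the blind forecast of 2.5 kcal/mol for the gap by which the 1,3-dioxolan-2-yl member would lie below the other, both barriers taken in electronic energy above the separated molecules at ωB97M-V/def2-TZVP//B3LYP-D3(BJ)/def2-SVP in the gas phase, came out 1.1 kcal/mol too small, which counts as a hit. In the calculation, the barrier in electronic energy above the separated molecules at ωB97M-V/def2-TZVP//B3LYP-D3(BJ)/def2-SVP in the gas phase of the cyclobutyl member lies 3.6 kcal/mol above that of the 1,3-dioxolan-2-yl member.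

Now the transition states, bond by bond. The bond orders are of Wiberg's kind, in the IAO basis and the charges are IAO charges, at B3LYP-D3(BJ)/def2-SVP. The group stands on C1. The hydrogen arriving there is H7, coming off B7. At the transition state of the 1,3-dioxolan-2-yl member, B7-H7 and H7-C1 are about equally far along. B7-H7 and H7-C1 are about equally far along at the transition state of the cyclobutyl member. At the other end of the reagent, H8 passes from N8 to O5. At the transition state of the 1,3-dioxolan-2-yl member, H8-O5 and H8-N8 are about equally far along. H8-O5 and H8-N8 are about equally far along at the transition state of the cyclobutyl member. Across the reacting atoms as a whole, the two members are about the same in the mean share of their change in bond order that the four forming and breaking bonds have made, the charge on H8, the charge on N8, the charge on B7, the charge on H7, the charge on C1, the charge on O5 and the synchronicity, all at the transition state.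

Turning to the products, the reaction energy in electronic energy between the separate, relaxed molecules of the two sides at ωB97M-V/def2-TZVP//B3LYP-D3(BJ)/def2-SVP in the gas phase for the cyclobutyl member, -16.4 kcal/mol, is higher than that for the 1,3-dioxolan-2-yl member, -22.8 kcal/mol. For comparison, the barrier in electronic energy above the separated molecules at B3LYP-D3(BJ)/def2-SVP in the gas phase for the cyclobutyl member, 0.7 kcal/mol, is higher than that for the 1,3-dioxolan-2-yl member, -3.6 kcal/mol.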